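Which bonds have to be made and broken in `C[C:3](=[O:8])[N-:4][N+:7]#[C:6]c1cccc(C(F)(F)F)c1>>C[c:3]1[o:8][c:6](-c2cccc(C(F)(F)F)c2)[n:7][n:4]1`? You make one, C6-O8, and the drawing breaks none outright. Look at what that bond ties together: C6 at one end of a chain, O8 at the other. The step drawn here, read from left to right, is a ring closure of an N-acyl nitrile imine to a 1,3,4-oxadiazole.

What do you have on the left? You have one open-chain molecule with two formal charges, minus on N4 and plus on N7. Start at O8: it is double-bonded to C3, C3 is singly bonded to N4, N4 is singly bonded to N7, and N7 is triple-bonded to C6. What else sits at the reacting atoms? C3 carries a methyl group, and C6 carries a phenyl ring. On that ring, a trifluoromethyl group stands meta to the carbon attached to C6.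

And on the right? You have one molecule with no formal charges, and it contains a five-membered ring. That ring holds one oxygen, two adjacent nitrogens and two carbons. O8 stands between C3 and C6, and N4 and N7 complete the ring.

What happens to the drawn bonds next to the new one? C3-O8 drops to a single bond. N4-C3 rises to a double bond. C6-N7, triple on the left, is a double bond on the right.

Both levels are run on one set of geometries, from B3LYP-D3(BJ)/def2-SVP; the energies are electronic, in the gas phase; reaction energies are differences between the reactant and the product, each at its lowest located minimum. This step's reaction energy is -39.6 kcal/mol at M06-2X/def2-TZVP and -43.2 kcal/mol at ωB97M-V/def2-TZVP; that is a shift of -3.6 kcal/mol. For this class (134 counted steps), the shift has a median of -3.3 kcal/mol, eight of ten from -3.6 kcal/mol to -3.1 kcal/mol; among those counted, this step lies at the lower end of that span. On a further step of the class, the estimate of the reaction energy at ωB97M-V/def2-TZVP is the value at M06-2X/def2-TZVP less 3.3 kcal/mol, with a margin of 0.3 kcal/mol, that span's farthest reach from its median; the margin tells how well the one level can stand in for the other in this class, not how accurate either is. Applied to this step, the rule turns -39.6 kcal/mol into -42.9 kcal/mol (less 3.3 kcal/mol), against -43.2 kcal/mol at ωB97M-V/def2-TZVP; 0.3 kcal/mol apart, inside the margin.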